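`C/[CH:3]=[C:7](\C(F)F)[O:8][B:9](C)C.[CH2:1]=[O:5]>>C[C@@H:3]([C:7](C(F)F)=[O:8])[CH2:1][O:5][B:9](C)C`

`C/[CH:3]=[C:7](\C#N)[O:8][B:9](C)C.[CH2:1]=[O:5]>>C[C@H:3]([C:7](C#N)=[O:8])[CH2:1][O:5][B:9](C)C`

Taken from left to right as drawn, each of the two reactions is an aldol addition of a boron enolate to an aldehyde over a ring of six in which boron passes from the enolate's oxygen to the aldehyde's.

The single change between the two reactions is the group on C7: a difluoromethyl group in the difluoromethyl member, a cyano group in the cyano member. On the left-hand side of each reaction stand two molecules. One is a boron enolate, in which C3, bearing a methyl group, is double-bonded to C7, and O8 on C7 carries a dimethylboryl group through B9. The other is formaldehyde, with C1 double-bonded to O5. On the right-hand side stands one molecule, a ketone with C7 double-bonded to O8, in which C3 links C7 to C1 and O5 on C1 carries the dimethylboryl group through B9. Both members share these bond changes: C3-C1 and B9-O5 are new bonds on the right-hand side, and O8-B9 is lost. C7-O8 rises to a double bond, C3-C7 drops to a single bond, and O5-C1 drops to a single bond. The changed group is bonded directly to C7, an atom whose bonds change, on both sides of each reaction. On the left-hand side C7 is the enolate carbon bearing O8; on the right-hand side it is the ketone carbon.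

The structures of reactants and products were optimised once, in the gas phase, and both media use them; either member's reaction energy is a difference between the separate, relaxed molecules of the two sides: right-hand side less left-hand side; reaction energies are ranked with their signs, the more negative being the lower, and not ranked at 1.0 kcal/mol or less apart; what is compared throughout is the electronic reaction energy at B3LYP-D3(BJ)/def2-SVP.

In the gas phase, -32.8 kcal/mol is computed as the reaction energy of the difluoromethyl member, -28.8 kcal/mol as that of the cyano member; the two differ by 4.0 kcal/mol, with the difluoromethyl member the lower.

The reaction energies in a conductor-like polarizable continuum model of acetonitrile are -32.2 kcal/mol (the difluoromethyl member) and -26.8 kcal/mol (the cyano member): a difference of 5.4 kcal/mol, and the difluoromethyl member lies lower.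

The difference, the cyano member's reaction energy less the difluoromethyl member's, is itself a reaction energy: that of a formal exchange, the cyano member's reaction run forwards and the difluoromethyl member's run backwards.

From the gas phase to the conductor-like model of acetonitrile, +0.6 kcal/mol is the shift of the difluoromethyl member's reaction energy and +2.0 kcal/mol that of the cyano member's; that takes the difference from +4.0 kcal/mol to +5.4 kcal/mol: a change of 1.4 kcal/mol.

In this class, where 43 pairs of 38 reactions are counted, by size, reaction energies shift by 0.8 kcal/mol in the median and differences change by 0.5 kcal/mol; eight in ten differences change by no more than 1.0 kcal/mol; of 29 pairs with a lower member in the gas phase, that member is still the lower in the conductor-like model of acetonitrile in 27, the other one in none, and the call is too close in 2; this pair is one of the pairs counted for the class.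

On a further pair from this class, no correction is applied: the difference in the gas phase is taken over in the conductor-like model of acetonitrile, and eight times out of ten that misses by 1.0 kcal/mol or less; in 27 of the 29 ranked pairs the lower member stays the same; single reaction energies are shifted more, but less than twice as much: 0.8 kcal/mol against 0.5 kcal/mol in the median; what is measured is the change of medium, not the error of the continuum model.

Held against that rule, this pair's difference changes by 1.4 kcal/mol, outside the rule's 1.0 kcal/mol; the difluoromethyl member stays the lower member, in the gas phase and in the conductor-like model of acetonitrile.

How often such an estimate holds was counted on some computed cases of the class; for further cases it may hold less often.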